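What barrier and what transition state does this step have, first reasoned from the structures and then set against the calculation?

The forecaster could see the two structures, the bonds that change, the level of theory and the medium, and it could see no number of the calculation. As drawn, from left to right, this step is a [2+2] cycloaddition of two ketenes to a 4-alkylidene beta-lactone (the diketene type). Partner A is `CC(C)(C)[CH:2]=[C:3]=O`, which bears C2 and C3, and partner B is `[O:8]=[C:4]=CF`, which bears C4 and O8. Two bonds form, C2-C4 and C3-O8. C2-C3 drops to a single bond, and C4-O8 drops to a single bond. The product is drawn with a four-membered ring. In that ring C2 bears the tert-butyl group, and C4 keeps an exocyclic double bond to the carbon that bears fluorine. O8 starts as the oxygen of partner B and ends in the ring, joined to C3 and C4. C3 keeps its own oxygen as the carbonyl group of the lactone.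

The forecaster reasoned that C2 would be the nucleophilic end of partner A, pushed by the electron-releasing tert-butyl group. It reasoned that C4 would be especially electrophilic because the fluorine would pull density away. The forecaster expected C2-C4 to lead at the transition state, with a short distance. It expected C3-O8 to lag at a long distance because O8 should become strongly nucleophilic only once charge had gathered on partner B. The forecaster reasoned that both ketenes would have to bend out of linearity on the way to the transition state. It thought the tert-butyl group would add to the cost and that the fluorine would help by lowering the acceptor orbital of C4. The forecaster inferred a single figure for the barrier from these costs. The forecaster reasoned that one bond running ahead of the other would leave the transition state midway along the reaction coordinate; it concluded that the transition state would be central.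

Now to the calculation. Unless something else is named, an energy here is an electronic energy at ωB97M-V/def2-TZVP on geometries from B3LYP-D3(BJ)/def2-SVP in the gas phase, and a barrier is counted from the separated molecules. Across the whole step the calculation finds a -43.2 kcal/mol reaction energy in electronic energy between the separate, relaxed molecules of the two sides at ωB97M-V/def2-TZVP//B3LYP-D3(BJ)/def2-SVP in the gas phase.

What do the frontier orbitals of the separated partners look like? Partner A has the HOMO of partner A at -6.2 eV at B3LYP-D3(BJ)/def2-SVP, and partner B has the LUMO of partner B at -2.3 eV at B3LYP-D3(BJ)/def2-SVP. The gap from the HOMO of partner B to the LUMO of partner A at B3LYP-D3(BJ)/def2-SVP, 5.6 eV, is larger than the gap from the HOMO of partner A to the LUMO of partner B at B3LYP-D3(BJ)/def2-SVP, 4.0 eV.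

Where does charge stand once the partners meet? Charges are IAO charges and bond orders are Wiberg bond orders in the IAO basis, at B3LYP-D3(BJ)/def2-SVP. Partner A has given up 0.47 e of charge at the transition state, and partner B has taken up 0.47 e of charge at the transition state. The path opens with a charge of -0.25 e on O8 at the reactant end of the path and reaches a charge of -0.52 e on O8 at the transition state. C3 is the atom that O8 is to bond to, and the path opens there with a charge of 0.42 e on C3 at the reactant end of the path and reaches a charge of 0.55 e on C3 at the transition state.

How is the climb divided between the partners? The electronic distortion energy of partner A at B3LYP-D3(BJ)/def2-SVP in the gas phase, 11.8 kcal/mol, is smaller than that of partner B, 24.7 kcal/mol. The 11.8 kcal/mol of electronic energy to distort partner A, the 24.7 kcal/mol of electronic energy to distort partner B and the electronic interaction energy of -30.2 kcal/mol between them add up to the barrier of 6.3 kcal/mol in electronic energy above the separated molecules at B3LYP-D3(BJ)/def2-SVP in the gas phase. For the step as a whole the calculation arrives at a barrier in electronic energy above the separated molecules at ωB97M-V/def2-TZVP//B3LYP-D3(BJ)/def2-SVP in the gas phase that comes to 9.6 kcal/mol. The blind forecast of 27.0 kcal/mol for the barrier in electronic energy above the separated molecules at ωB97M-V/def2-TZVP//B3LYP-D3(BJ)/def2-SVP in the gas phase came out 17.4 kcal/mol too high.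

How long are the two forming bonds? For the carbon-carbon bond the path ends with a C2-C4 distance of 1.51 Å at the product end of the path, and it passes through a C2-C4 distance of 1.75 Å at the transition state on the way. The forecast of 1.90 Å for C2-C4 came out 0.15 Å too long, which counts as a hit. For the carbon-oxygen bond the path ends with a C3-O8 distance of 1.39 Å at the product end of the path, and it passes through a C3-O8 distance of 2.49 Å at the transition state on the way. The forecast of 2.50 Å for C3-O8 came out 0.01 Å too long, which counts as a hit.

How far have the bonds come? The optimised structure has C2-C3 with a bond order of 1.26 and C4-O8 with a bond order of 1.51 for the two old multiple bonds. Along the path C3-O8 lags behind C2-C4, and the path runs in two stages through a single transition state, with no minimum between them. C2-C4 stands at 62% of its change in bond order at the transition state, and C3-O8 stands at 11% of its change in bond order. The two forming bonds have made 36% of their change in bond order on average. The blind forecast that the transition state would be central does not hold: the transition state is early.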